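`C[C@@H](N)C(=O)Nc1nc([C:2](C)=[O:3])c(-c2cccnc2)s1.[MnH:4]<-1<-2(<-[P:7](C(C)C)(C(C)C)CC[NH:8]2CC[P:1]1(C(C)C)C(C)C)(<-[C-]#[O+])<-[C-]#[O+]`

The organic partner is a thiazole ketone: C2 and O3 form the carbonyl of an acetyl group on the ring, a pyridine ring sits on the next ring carbon, and an alanyl amide sits on the carbon between ring nitrogen and sulfur. It is bound to a manganese hydride complex, with H4 on Mn4 and H8 on N8, and the step reads: `C[C@@H](N)C(=O)Nc1nc([C:2](C)=[O:3])c(-c2cccnc2)s1.[MnH:4]<-1<-2(<-[P:7](C(C)C)(C(C)C)CC[NH:8]2CC[P:1]1(C(C)C)C(C)C)(<-[C-]#[O+])<-[C-]#[O+]>>C[C@@H](N)C(=O)Nc1nc([C@@H:2](C)[O-:3])c(-c2cccnc2)s1.[Mn+:4]<-1<-2(<-[NH:8](CC[P:7]1(C(C)C)C(C)C)CC[P:1]2(C(C)C)C(C)C)(<-[C-]#[O+])<-[C-]#[O+]`. The two drawn molecules lie together as a single complex at the start. This is one step of the cycle, from a complex taken as formed. At the start Mn4 carries two carbon monoxide ligands and an amine pincer with two diisopropylphosphino arms, and H4 completes the set on the metal. The source of both energies and geometries is OrbMol v2 (a neural network potential). In the drawing C2-H4 forms while Mn4-H4 breaks. The drawing shows a hydride transfer from manganese to a carbonyl carbon, which gives an ion pair. In the drawn end, C2 is a stereocentre carrying O3 as an alkoxide, and the metal is a cation that keeps its pincer and its carbon monoxide ligands. The step ends at an ion pair, in which O3 is held by H8 on N8. It is not drawn, but at the end H4 is still held by Mn4 as well.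

The forecaster was given the structures, the type of step, the method and a remark on the start, but no number. The forecaster reasoned that the phosphine arms and the neutral amine donor pushed electron density onto the metal, against the withdrawing carbon monoxide ligands, and that this made H4 quite hydridic. It judged C2 a good acceptor, the acetyl group resting on an electron-poor thiazole ring that it mistakenly thought could also spread charge developing on O3, though C2 becomes saturated and cuts O3 off from conjugation with the ring. It expected H8 on N8 to assist the outer-sphere transfer through a hydrogen bond to O3 as negative charge built, and it took that contact as the main stabiliser of both the saddle point and the product. The forecaster further reasoned that charge separation was costly in the gas phase but slight here, the unsaturated cation attracting the alkoxide strongly while, on the same mistaken premise, the amide side chain and ring were taken to disperse charge, and it therefore expected a mildly uphill step. It judged the barrier fairly low, counted from a start that probably included a weakly bound pre-complex. From the mildly uphill step it reasoned that the saddle point sat central to slightly late, with C2-H4 still stretched and Mn4-H4 extended somewhat beyond its normal value.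

OrbMol v2 imitates ωB97M-V/def2-TZVPD, and a small network trained at that level on like steps corrected the electronic energies. The complex was computed as a singlet at all three points. The scale is gas-phase electronic energy, from the first minimum. The step climbs over an activation barrier of 20.2 kcal/mol. One conformer and arrangement of the partners was followed, and a lower one is not ruled out. The guess for the barrier, 12.0 kcal/mol, was 8.2 kcal/mol too low. Counted from the start, the final form is 14.3 kcal/mol higher, which leaves a return barrier of 5.9 kcal/mol. On end minus start the forecaster offered 6.0 kcal/mol, which is 8.3 kcal/mol too low. Zero-point energy is not part of the electronic energies, while a hydrogen moves in this step.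

The two partners of the moving hydrogen come first. C2-H4 reads 1.64 Å at the top, and the forecast of 1.52 Å for C2-H4 at the saddle proved 0.12 Å too short. Mn4-H4 is 1.74 Å at the top, and on Mn4-H4 at the saddle the forecaster offered 1.79 Å, which is 0.05 Å too long. The amine end of the complex follows. O3···H8 is 1.81 Å at the top, and at the top N8-H8 stands at 1.03 Å. The carbonyl and the angle at the moving hydrogen come next. O3-C2 measures 1.25 Å at the top, and at the top the angle Mn4-H4-C2 comes to 149°. The pincer contacts complete the geometry. Mn4-N8 measures 2.14 Å at the top, and Mn4-P1 measures 2.28 Å at the top. Mn4-P7 is 2.35 Å at the top. No bond lengths are given for the start and the end, as too few were checked.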